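Bonds to track in `C[C@@:7]1(c2ccc(C#N)cc2)[CH2:5][C:3](=O)[O:6]1>>C[C:7](c1ccc(C#N)cc1)=[CH2:5].O=[C:3]=[O:6]`: C5-C3 and C7-O6 break, and the two that stay, C5-C7 and O6-C3, each rise to a double bond. As drawn, from left to right, this step is a loss of carbon dioxide from a beta-lactone ([2+2] cycloreversion to an alkene).

Reactant, read slowly, label by label. The four-membered ring runs C7, C5, C3, O6 and back to C7. C3 is the carbonyl carbon: it has ring bonds to C5 and O6, and it carries the exocyclic oxygen, which has no label and stays on C3 through the whole step. O6 is the ring oxygen, bridging C3 and C7. C5 is a plain methylene with two hydrogens, lying between C3 and C7. C7 carries no hydrogen: its four bonds go to O6, C5, a methyl group and an aryl ring. That aryl ring is a benzene ring with a cyano group para to C7. C7 is the one stereocentre in the drawing. The methyl group, the benzene ring and the cyano group have no bond on the list of changes.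

The two breaking bonds share no atom; they lie opposite each other in the ring. Cutting both splits the ring into two fragments of two atoms each, C5 with C7 and C3 with O6. New on the product side: C7 bears the methyl group and the aryl ring on a double bond to C5, now a terminal methylene, and the stereocentre is gone. C3 bears two double-bonded oxygens, O6 and the old carbonyl oxygen, as carbon dioxide.

On geometries from B3LYP-D3(BJ)/def2-SVP throughout: electronic energies in the gas phase, with barriers from the reactant at its lowest located minimum. The barrier of this step: 39.7 kcal/mol at M06-2X/def2-TZVP; 39.2 kcal/mol at ωB97M-V/def2-TZVP; the move, -0.5 kcal/mol. The 167 steps of its class computed alike show -0.6 kcal/mol in the median for that change, eight of ten between -1.2 kcal/mol and 0.0 kcal/mol: this step lies inside that span. Add the class's median to a barrier at M06-2X/def2-TZVP: in eight of ten or more of these steps the sum lay within 0.6 kcal/mol of the barrier at ωB97M-V/def2-TZVP; on a next step of the class allow for as much. This step's own sum, 39.1 kcal/mol, misses its barrier at ωB97M-V/def2-TZVP by 0.1 kcal/mol: within the allowance; without the median added the miss is 0.5 kcal/mol; this step is itself among the 167 steps counted.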